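The bonds to be made in `CCC[C:4]#[N+:8][S-:3].c1coc([C:9]#[CH:7])n1>>CCC[c:4]1[n:8][s:3][c:9](-c2ncco2)[cH:7]1` are C4-C7 and S3-C9. As drawn, from left to right, this step is a 1,3-dipolar cycloaddition of a nitrile sulfide to an alkyne. The left side holds two molecules. One is the nitrile sulfide, a chain of C4, N8 and S3 with a triple bond between C4 and N8, a formal positive charge on N8 and a formal negative charge on S3; C4 carries a propyl group. The other is the alkyne, whose triple bond joins C7, which carries one hydrogen, to C9, which carries an oxazole ring through the ring carbon between oxygen and nitrogen. The right side holds one molecule, an isothiazole: a five-membered ring with one sulfur and one nitrogen bonded to each other, drawn with no formal charges. Its ring atoms run S3, N8, C4, C7, C9, and S3 closes onto C9. The propyl group stands on the ring carbon next to nitrogen, the oxazole on the ring carbon next to sulfur, and C7 lies between them. Neither triple bond remains on this side: C4 and N8 are ring neighbours, as are C7 and C9. All energies are electronic energies in the gas phase; the geometries come from B3LYP-D3(BJ)/def2-SVP and stay the same at both levels; each reaction energy is taken between the separate, relaxed molecules of the two sides. At B3LYP-D3(BJ)/def2-SVP this step's reaction energy is -84.6 kcal/mol; at B3LYP-D3(BJ)/def2-TZVP it is -81.5 kcal/mol, a shift of +3.1 kcal/mol. Within the class, over 396 counted steps, the shift has its median at +3.0 kcal/mol; +1.8 kcal/mol to +4.3 kcal/mol holds eight of ten; this step is among those counted and lies inside that span. On a further step of the class, add 3.0 kcal/mol to the value at B3LYP-D3(BJ)/def2-SVP, and the result estimates that step's reaction energy at B3LYP-D3(BJ)/def2-TZVP, usually to within 1.3 kcal/mol (how far that span reaches from its median); the margin is on the shift between the two levels alone, not on how accurate either level is. This step by the rule: -84.6 kcal/mol plus 3.0 kcal/mol comes to -81.6 kcal/mol; at B3LYP-D3(BJ)/def2-TZVP the calculation gives -81.5 kcal/mol; the two values lie 0.1 kcal/mol apart, inside the margin.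

How often such an estimate holds was counted on some computed cases of the class; for further cases it may hold less often.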